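`C[C:4]1=[C:2](C)[CH2:1][C:6](=[O:9])[CH2:7]1>>C[C:4]([C:2](C)=[CH2:1])=[CH2:7].[C-:6]#[O+:9]`

`C[C:4]1=[C:2](c2ccncc2)[CH2:1][C:6](=[O:9])[CH2:7]1>>C[C:4]([C:2](c1ccncc1)=[CH2:1])=[CH2:7].[C-:6]#[O+:9]`

The pair shown is made of two reactions of a single class: from left to right as drawn, a cheletropic loss of carbon monoxide from a cyclic ketone to a diene each time.

The two reactants differ at one position: C2 bears a methyl group in the methyl member and a 4-pyridyl group in the 4-pyridyl member. On the left-hand side of each reaction stands one molecule, a five-membered ring that holds a ketone carbonyl group and a carbon-carbon double bond. On the right-hand side stand two molecules, an open-chain diene and carbon monoxide. For both members the account of the bonds is the same. Two bonds break, C1-C6 and C7-C6, and these are the two ring bonds of the carbonyl carbon C6. C6-O9 is drawn double on the left-hand side and triple on the right-hand side. C1-C2 rises to a double bond, C4-C7 rises to a double bond, and C2-C4 drops to a single bond. The changed group stands on C2 on both sides, on an atom whose bonds change. C2 is also next to C1, one end of the breaking bond C1-C6. In the 4-pyridyl group the ring nitrogen stands opposite the ring carbon bonded to C2.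

The four reaction energies are electronic energies, computed at B3LYP-D3(BJ)/def2-SVP; a difference of 1.0 kcal/mol or less is too close to call; above that, the lower reaction energy is the more negative or less positive one; reactants and products keep their gas-phase structures, and the solvent model is applied to these in a single-point calculation; for both members the reaction energy is taken between the separate, relaxed molecules of the two sides, right-hand side less left-hand side. Taken in the gas phase, the reaction energy is 31.6 kcal/mol in the methyl member's case and 32.7 kcal/mol in the 4-pyridyl member's; the methyl member's reaction energy is the lower of the two, by 1.1 kcal/mol. For the reaction energy in a conductor-like polarizable continuum model of acetonitrile the calculation returns 34.0 kcal/mol for the methyl member and 35.7 kcal/mol for the 4-pyridyl member, so that the methyl member lies 1.7 kcal/mol lower. The difference, the 4-pyridyl member's reaction energy less the methyl member's, is what a formal exchange would cost or give: the 4-pyridyl member's reaction forwards together with the methyl member's backwards. Between the gas phase and the conductor-like model of acetonitrile the shifts in reaction energy are +2.4 kcal/mol for the methyl member, +3.0 kcal/mol for the 4-pyridyl member; the difference was +1.1 kcal/mol and becomes +1.7 kcal/mol: a change of 0.6 kcal/mol. Within the class (320 counted pairs from 264 reactions), signs aside, the median is 2.3 kcal/mol for a reaction energy's shift and 0.4 kcal/mol for a difference's change, and 0.9 kcal/mol bounds the change in eight pairs out of ten; a lower member can be named in the gas phase in 192 pairs: in the conductor-like model of acetonitrile the same member is lower in 175, the other in none, and the call is too close in 17; this pair is part of that count. On a further pair from this class, the difference in the gas phase is kept as the estimate in the conductor-like model of acetonitrile, with 0.9 kcal/mol either way covering eight cases out of ten; the lower member stays the lower in 175 of 192 pairs that can be ranked; for a single reaction energy the median shift is 2.3 kcal/mol, two times the difference's 0.4 kcal/mol or more; agreement between the two settings is counted; the accuracy of the continuum model is a separate matter. This pair's own difference changes by 0.6 kcal/mol between the two settings, within the rule's 0.9 kcal/mol; in the gas phase as in the conductor-like model of acetonitrile, the lower reaction energy belongs to the methyl member.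

How often such an estimate holds was counted on some computed cases of the class; for further cases it may hold less often.

With the geometries unchanged, a better level, ωB97M-V/def2-TZVP, gives gas-phase reaction energies of +26.0 kcal/mol for the methyl member and +26.6 kcal/mol for the 4-pyridyl member.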